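Structures first. The step is `C[Si](C)(C)C[C@@H:6]1[CH2:4][CH:9]=[N:1]1>>C[Si](C)(C)C/[CH:6]=[N:1]/[CH:9]=[CH2:4]`. I read the left side. The reactant is a ring of four atoms. Going round it I meet N1, C9, C4 and C6, and then N1 again. C9 and N1 share the double bond of the ring, and C9 carries one hydrogen. C4 is a plain methylene with two hydrogens and no substituent. C6 is the substituted ring carbon: it is bonded to N1 and to C4, it carries one hydrogen, and it carries a methylene that bears a trimethylsilyl group. So the silicon stands two bonds from C6. C6 is also the one stereocentre drawn.

Now the right side. It is an open chain with no ring left. Its atoms run C6, N1, C9, C4. The methylene with the silicon on it is still attached to C6, and C4 is now a terminal methylene. I compare the two sides bond by bond. C4-C6 breaks. That is the one bond lost, and no new bond appears between atoms that were apart. C4-C9 rises to a double bond. N1-C6 rises to a double bond. C9-N1 drops to a single bond. The chain thus holds two double bonds, N1-C6 and C4-C9, joined through the single bond C9-N1.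

The step drawn here, read from left to right, is a four-electron ring opening of a 1-azetine.

That settles the bookkeeping. What stays open is the path. How high does it go? Where along it does the transition state stand? Does an intermediate interrupt it? Where does the product end lie against the reactant end?

I fix my terms now. Unless something else is named, an energy here is an electronic energy at B3LYP-D3(BJ)/def2-SVP in the gas phase, and a barrier is counted from the minimum at the reactant end of the path. The bond orders are of Wiberg's kind, in the IAO basis.

I commit to one bond to watch: C4-C6, the only one that breaks. I start from the reactant end. I stop on the path and look at C4-C6 there: 27% into the stretch of the path in which the bonds change, the electronic energy at B3LYP-D3(BJ)/def2-SVP in the gas phase stands at 25.7 kcal/mol above the minimum at the reactant end of the path; C4-C6 is 2.00 Å long (bond order 0.74).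

Next I look for the saddle point. The transition state comes at 38% of the stretch of the path in which the bonds change. Judged by how far the bond changes have come, the transition state is central.

I take the height of that saddle point now. The calculation finds a barrier in electronic energy above the minimum at the reactant end of the path at B3LYP-D3(BJ)/def2-SVP in the gas phase that comes to 28.1 kcal/mol. Right beside it stands a barrier in electronic energy above the minimum at the reactant end of the path at ωB97M-V/def2-TZVP//B3LYP-D3(BJ)/def2-SVP in the gas phase that comes to 30.6 kcal/mol.

Back to the bond I am watching. Where does it reach the middle of its change? C4-C6 reaches half of its change at 41% of the stretch of the path in which the bonds change.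

Does an intermediate interrupt the path? The path runs in one stage.

I pass the saddle point and look at C4-C6 again: 76% into the stretch of the path in which the bonds change, the electronic energy at B3LYP-D3(BJ)/def2-SVP in the gas phase stands at 13.5 kcal/mol above the minimum at the reactant end of the path; C4-C6 is 2.41 Å long (bond order 0.16). The point at 76% of that stretch is not the path's end: its energy stands 23.7 kcal/mol above the minimum at the product end of the path. For the step from end to end the calculation has a reaction energy in electronic energy between the minima at the two ends of the path at B3LYP-D3(BJ)/def2-SVP in the gas phase that comes to -10.2 kcal/mol.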